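`C/[N:7]=[N+:8](\C)[N-:9]c1ccc(Br)cc1.Br[C:3]#[CH:5]>>C[N:7]1[N:8](C)[N:9](c2ccc(Br)cc2)[CH:5]=[C:3]1Br`

`C/[N:7]=[N+:8](\C)[N-:9]c1ccc(Br)cc1.Cl[C:3]#[CH:5]>>C[N:7]1[N:8](C)[N:9](c2ccc(Br)cc2)[CH:5]=[C:3]1Cl`

One class holds both reactions shown: taken from left to right as drawn, either one is a 1,3-dipolar cycloaddition of an azimine to an alkyne.

Both the bromo member and the chloro member start from the same azimine on the left-hand side, a chain of three nitrogens. N7 carries a methyl group and is drawn double-bonded to N8, which carries the second methyl group and a formal plus charge. N9 carries the formal minus charge and a para-bromophenyl ring. That ring bromine belongs to both members and is not the bromine in the bromo member's name. Beside the azimine stands a terminal alkyne, with the triple bond C3-C5 and a hydrogen on C5: bromoethyne in the bromo member, chloroethyne in the chloro member.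

On the right-hand side each reaction has one molecule, a neutral five-membered ring made of N7, N8, N9, C5 and C3. Two bonds are new there, N7-C3 and N9-C5. N7-N8 drops to a single bond, and C3-C5, a triple bond on the left, is drawn as a double bond on the right. The formal charges on N8 and N9 are gone.

The one group changed from one member to the other is the halogen on C3: bromine in the bromo member, chlorine in the chloro member. On the left-hand side it stands directly on the alkyne carbon C3. On the right-hand side it stands on the same atom, now a ring carbon bonded to N7.

Lower means more negative or less positive, and a lower member is named only where the two differ by more than 1.0 kcal/mol; both reaction energies are defined alike: the difference between the separate, relaxed molecules of the two sides, with the left-hand side subtracted; in the solvent model no structure is relaxed again: reactants and products stand as optimised in the gas phase; the reaction energies compared are electronic ones, from the single level B3LYP-D3(BJ)/def2-SVP.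

Taken in the gas phase, the reaction energy is -60.4 kcal/mol in the bromo member's case and -71.6 kcal/mol in the chloro member's; the two differ by 11.2 kcal/mol, with the chloro member the lower.

In a conductor-like polarizable continuum model of acetonitrile the reaction energy of the bromo member is -56.2 kcal/mol and that of the chloro member -63.7 kcal/mol: the chloro member is lower in reaction energy by 7.5 kcal/mol.

The difference, the chloro member's reaction energy less the bromo member's, is what a formal exchange would cost or give: the chloro member's reaction forwards together with the bromo member's backwards.

From the gas phase to the conductor-like model of acetonitrile, +4.2 kcal/mol is the shift of the bromo member's reaction energy and +7.9 kcal/mol that of the chloro member's; the difference reads -11.2 kcal/mol in the gas phase and -7.5 kcal/mol in the conductor-like model of acetonitrile and so changes by 3.7 kcal/mol.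

Within the class (570 counted pairs from 377 reactions), by size, reaction energies shift by 6.7 kcal/mol in the median and differences change by 1.4 kcal/mol; eight in ten differences change by no more than 3.1 kcal/mol; for the 447 pairs that can be ranked in the gas phase, the ranking in the conductor-like model of acetonitrile is the same in 399, reversed in 4 and too close to call in 44; that count includes this pair.

Given a further pair from this class, the difference in the conductor-like model of acetonitrile can be put equal to the one in the gas phase, a rule that is off by 3.1 kcal/mol or less eight times out of ten; of the 447 ranked pairs the ranking survives in 399; the 1.4 kcal/mol of a difference compares with 6.7 kcal/mol for a reaction energy on its own: at least double; what is measured is the change of medium, not the error of the continuum model.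

In this pair the difference changes by 3.7 kcal/mol, outside the rule's 3.1 kcal/mol; the chloro member stays the lower member, in the gas phase and in the conductor-like model of acetonitrile.

How often such an estimate holds was counted on some computed cases of the class; for further cases it may hold less often.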